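`O=C1CC[N+:1](=[CH2:3])[N-:8]1.COC[C:6](C)=[CH2:5]`

For the ring-forming addition of one dipole to four alkenes that differ in the group on C6, how high does the barrier stand for each member, and which other quantity changes along with it?

In `O=C1CC[N+:1](=[CH2:3])[N-:8]1.COC[C:6](C)=[CH2:5]>>COC[C@@:6]1(C)[CH2:3][N:1]2CCC(=O)[N:8]2[CH2:5]1`, the methoxymethyl member as drawn, two bonds form, C3-C6 and N8-C5. In the same step C3-N1 drops to a single bond and C6-C5 drops to a single bond. The dipole is `[CH2:3]=[N+:1]1CCC(=O)[N-:8]1` in all four members. N1 carries the positive formal charge and is double-bonded to the methylene carbon C3. N8 carries the negative formal charge and is bonded to the carbonyl carbon of the ring. N1 and N8 are also bonded to each other, so C3, N1 and N8 make up a chain of three atoms with N1 in the middle. On the alkene, C5 is a methylene end in every member, and C6 carries a methyl group and the group that varies. The new ring therefore contains C3, N1, N8, C5 and C6. The product, `COC[C@@]1(C)CN2CCC(=O)N2C1`, holds two five-membered rings that share the nitrogen-nitrogen bond.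

What differs sits directly on C6, one of the reacting carbons. The ethoxy member, `[CH2:5]=[C:6](C)OCC`, ties C6 to an oxygen atom. The other three tie C6 to a carbon atom. In the ethyl member, `[CH2:5]=[C:6](C)CC`, that carbon is a methylene of an open chain. In the cyclopropyl member, `[CH2:5]=[C:6](C)C1CC1`, it belongs to a three-membered ring. In the methoxymethyl member, `[CH2:5]=[C:6](C)COC`, it is a methylene that stands between C6 and the oxygen atom. By the atom bound to C6, the series splits into one member with oxygen and three with carbon.

How high are the barriers? Unless something else is named, an energy here is an electronic energy at ωB97M-V/def2-TZVP on geometries from B3LYP-D3(BJ)/def2-SVP in the gas phase and a barrier is counted from the separated molecules. Setting the methoxymethyl and cyclopropyl members side by side, the barrier in electronic energy above the separated molecules at ωB97M-V/def2-TZVP//B3LYP-D3(BJ)/def2-SVP in the gas phase for the methoxymethyl member, 13.0 kcal/mol, and that for the cyclopropyl member, 13.7 kcal/mol, are about the same. Setting the ethyl member beside the ethoxy member, the barrier in electronic energy above the separated molecules at ωB97M-V/def2-TZVP//B3LYP-D3(BJ)/def2-SVP in the gas phase for the ethyl member, 14.5 kcal/mol, is lower than that for the ethoxy member, 20.1 kcal/mol. The series as a whole covers a range of 7.1 kcal/mol between the lowest and the highest value of the barrier in electronic energy above the separated molecules at ωB97M-V/def2-TZVP//B3LYP-D3(BJ)/def2-SVP in the gas phase in the series. Beside that stands a range of 6.5 kcal/mol between the lowest and the highest value of the barrier in electronic energy above the separated molecules at B3LYP-D3(BJ)/def2-SVP in the gas phase in the series.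

How long are the two forming bonds at the transition state? On the carbon side, in rising order of the length of C3-C6 at the transition state: the ethoxy member, 2.11 Å; the cyclopropyl member, 2.16 Å, and the ethyl member, 2.16 Å, and the methoxymethyl member, 2.16 Å, about the same. On the nitrogen side, in rising order of the length of N8-C5 at the transition state: the ethoxy member, 2.16 Å; the cyclopropyl member, 2.21 Å, and the methoxymethyl member, 2.22 Å, and the ethyl member, 2.23 Å, about the same.

The next measure is bond order, and bond orders are Wiberg bond orders in the IAO basis, at B3LYP-D3(BJ)/def2-SVP. How far have the two forming bonds come in the member with oxygen on C6? C3-C6 has made 45% of its change in bond order at the transition state of the ethoxy member, and N8-C5 has made 37% of its change in bond order. On average the two forming bonds stand at 41% of their change in bond order, and the transition state of the ethoxy member is central. Turning to the members with carbon on C6, on average the two forming bonds stand at 38% of their change in bond order at the transition state of the cyclopropyl member, and the transition state of the cyclopropyl member is early. For the ethyl group, on average the two forming bonds stand at 37% of their change in bond order at the transition state of the ethyl member, and the transition state of the ethyl member is early. For the methoxymethyl group, on average the two forming bonds stand at 37% of their change in bond order at the transition state of the methoxymethyl member, and the transition state of the methoxymethyl member is early.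

How evenly do the two bonds change? The optimised structures carry a synchronicity of 0.90 at the transition state of the ethoxy member and a synchronicity of 0.90 at the transition state of the cyclopropyl member. The remaining two show a synchronicity of 0.89 at the transition state of the ethyl member and a synchronicity of 0.89 at the transition state of the methoxymethyl member.

Now the reaction energies. In rising order of the reaction energy in electronic energy between the separate, relaxed molecules of the two sides at ωB97M-V/def2-TZVP//B3LYP-D3(BJ)/def2-SVP in the gas phase: the methoxymethyl member, -45.4 kcal/mol; the ethyl member, -43.6 kcal/mol, and the cyclopropyl member, -43.5 kcal/mol, about the same; the ethoxy member, -38.7 kcal/mol. Does the reaction energy go along with the barrier here? Among the four members, in every pair that differs in both, the lower barrier in electronic energy above the separated molecules at ωB97M-V/def2-TZVP//B3LYP-D3(BJ)/def2-SVP in the gas phase goes with the lower reaction energy between the separate, relaxed molecules of the two sides.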